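The step to follow is `CC(C)C/[C:9](=[CH:4]/[CH-:10][N+:7](C)=[CH2:2])[CH3:8]>>CC(C)C[C:9](/[CH:4]=[CH:10]\[N:7](C)[CH3:2])=[CH2:8]`.

C9 carries an isobutyl group and the methyl carbon C8, and it is double-bonded to C4. C4 leads on to C10, which bears the formal negative charge. C10 is joined to N7, which bears the formal positive charge and a methyl group and is double-bonded to the methylene carbon C2. The atoms C8, C9, C4, C10, N7 and C2 thus make up an open chain, with H8 on C8 at one end and an empty place on C2 at the other.

As drawn, from left to right, this step is a [1,6] shift of hydrogen from a methyl group, cis to the dipole on the far carbon of the vinyl group, to the methylene end of a vinyl azomethine ylide, giving an N-methyl-1-aminodiene.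

Which bonds have to change? As drawn, H8-C8 breaks and H8-C2 forms. Along the chain, C8-C9 rises to a double bond, C9-C4 drops to a single bond, C4-C10 rises to a double bond and N7-C2 drops to a single bond. The formal charges on C10 and N7 are gone in the product.

How long are the two bonds to H8 at the saddle point? The optimised structure has 1.51 Å for H8-C2 and 1.28 Å for H8-C8 at the transition state. The bond that breaks starts from H8-C8 at 1.12 Å at the reactant end of the path, and the bond that forms ends at H8-C2 at 1.11 Å at the product end of the path.

How far has each of them come? Here the bond orders are of Wiberg's kind, in the IAO basis and the charges are IAO charges, at B3LYP-D3(BJ)/def2-SVP. In these terms, H8-C2 has covered 34% of the way to its product bond order at the transition state, and H8-C8 has covered 35% of the way to its product bond order. Set side by side, at the transition state, H8-C8 and H8-C2 are about equally far along.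

What of the bonds along the chain? The calculation has a bond order of 1.26 for C8-C9 at the transition state and a bond order of 1.40 for C4-C10. Beside these stand a bond order of 1.45 for C9-C4 and a bond order of 1.22 for N7-C2.

How much charge does the travelling hydrogen carry? The calculation has H8 with a charge of 0.13 e at the reactant end of the path and H8 with a charge of 0.14 e at the transition state.

Where between reactant and product does the saddle point lie? In the calculation, the saddle point is early, and the path runs in one stage.

How high is the climb? For the energies, the level is ωB97M-V/def2-TZVP//B3LYP-D3(BJ)/def2-SVP in the gas phase, the energies are given in electronic energy and a barrier is counted from the reactant at its lowest located minimum, unless something else is named. In the calculation, level after level on the same structures (the saddle point and the minima on both sides, from B3LYP-D3(BJ)/def2-SVP), the barrier in electronic energy above the reactant at its lowest located minimum in the gas phase reads 7.0 kcal/mol at B3LYP-D3(BJ)/def2-SVP, 7.2 kcal/mol at M06-2X/6-31G(d), 6.2 kcal/mol at ωB97X-D/def2-SVP, 8.9 kcal/mol at ωB97X-D/def2-TZVP and 9.3 kcal/mol at ωB97M-V/def2-TZVP.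

Does a continuum medium change the picture? Going from the gas phase to the SMD (solvation model based on density) continuum model of acetonitrile at B3LYP-D3(BJ)/def2-SVP, in electronic energy, moves the barrier, counted from the reactant at its lowest located minimum, by 0.8 kcal/mol: the two values count as about the same.

Where does the step end? The calculation arrives at a -23.1 kcal/mol reaction energy at ωB97M-V/def2-TZVP//B3LYP-D3(BJ)/def2-SVP in the gas phase, in electronic energy, between the reactant and the product, each at its lowest located minimum.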